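Student: In this rearrangement of the lactone, which bonds change, where along the path do they change, and how high is the climb?

Tutor: Let us begin at the reactant end, with every bond as drawn. The reactant is `C[C:9]1([OH:4])C(O)[C:3](=[O:6])O[CH2:1]1`, a ring of five atoms as drawn. In that ring the methylene carbon C1 is joined to C9 on one side and to the ring oxygen on the other. C9 carries a methyl group and the hydroxyl group O4-H4. C3 is the carbonyl carbon of the lactone, with O6 as its carbonyl oxygen, and it is bonded to the same ring oxygen as C1.

Now look at the product, `C[C:9](C(O)[C:3]1([OH:6])O[CH2:1]1)=[O:4]`. Here C1, C3 and the former ring oxygen make a ring of three atoms, C3 carries a hydroxyl group built from O6 and the former H4, and C9 has become a ketone carbon. Reading one structure against the other gives the list of changes. C1-C3 forms and O6-H4 forms. C9-C1 breaks and O4-H4 breaks. C9-O4 rises to a double bond, and C3-O6 drops to a single bond. At the transition state the reacting atoms form a ring of six atoms.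

That leaves your questions open. Where do the atoms stand at each point, what does it cost, where is the saddle point, and does the carbon skeleton change in the same stretch as the hydrogen moves?

Two conventions come before any number. On the energies, barriers are counted from the minimum at the reactant end of the path; unless something else is named they are given in electronic energy, in the gas phase, at B3LYP-D3(BJ)/def2-SVP. On the bonds, by bond order is meant the Wiberg bond order in the IAO basis.

Take a point near the start of the stretch and look at the two contacts around C1, then at H4 between its two oxygens: at 24% of the stretch of the path in which the bonds change the electronic energy at B3LYP-D3(BJ)/def2-SVP in the gas phase is 49.3 kcal/mol above the minimum at the reactant end of the path, with C1-C3 at 2.04 Å (bond order 0.08), O6-H4 at 1.90 Å (0.05), C9-C1 at 1.96 Å (0.76), O4-H4 at 0.97 Å (0.81).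

Next, the top of the profile. Where is it? In the calculation, the transition state lies at 70% of the stretch of the path in which the bonds change. Its height is a barrier in electronic energy above the minimum at the reactant end of the path at B3LYP-D3(BJ)/def2-SVP in the gas phase that comes to 75.0 kcal/mol. On the same geometry, a second functional yields a barrier in electronic energy above the minimum at the reactant end of the path at ωB97M-V/def2-TZVP//B3LYP-D3(BJ)/def2-SVP in the gas phase that comes to 78.2 kcal/mol.

Now your question about sequence, for the carbon-carbon bond that is given up and the hydrogen's new bond to oxygen. The computed bond orders say that along the path C9-C1 changes before O6-H4.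

Finally, go to the product end and check the same four bonds again, asking which oxygen now holds H4 and which carbon partner C1 has kept: at 100% of the stretch of the path in which the bonds change the electronic energy at B3LYP-D3(BJ)/def2-SVP in the gas phase is 49.2 kcal/mol above the minimum at the reactant end of the path, with C1-C3 at 1.49 Å (bond order 0.91), O6-H4 at 0.99 Å (0.74), C9-C1 at 2.61 Å (0.02), O4-H4 at 1.68 Å (0.12).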